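We begin with what sits on the reacting atoms in `c1(c(C(O)=O)c[c:1]c(OC[CH:8]=[CH2:4])c1NC(CC[C@@]1(C)[C@H]2[C@]3(C=CC1=O)C[C@@H]1[C@H](C)[C@H]2O[C@@]1(C3)C)=O)O>>[C@@]12(C)C[C@@]34C=CC([C@](C)([C@@H]4[C@H](O2)[C@H]([C@H]1C3)C)CCC(Nc1c2[c:1]([CH2:4][CH:8]CO2)cc(c1O)C(=O)O)=O)=O`. C1 is a ring carbon of the aryl group and bears the unpaired electron. One ring neighbour of C1 carries the ether oxygen, and that oxygen is joined through a methylene group to C8, which is doubly bonded to the terminal methylene C4. Further round the ring we find the amide nitrogen, the hydroxyl group and the carboxylic acid group. What happens here is an attack of an aryl radical on an allyl group that makes a six-membered ring. One bond forms, C4-C1, and C4-C8 falls to a single bond, with the unpaired electron on C8 in the product.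

What would we look for from the drawing alone? The forecaster reasoned that the aryl radical would be very reactive and that its orbital would point at the tethered alkene. The forecaster expected a strongly exothermic closure. The transition state should then be early, with a long forming bond. The forecaster thought the ring constraint would tighten that bond slightly. Attack at the terminal methylene should be easy. The short tether should make a good approach to C4 hard. The forecaster judged that freezing the allyl rotors would cost some entropy and add to the free energy barrier.

Now we look at the saddle point. The optimised structure has C4-C1 measuring 2.33 Å in the transition structure and C4-C8 measuring 1.35 Å in the transition state. On the forming bond, the guess of 2.32 Å for C4-C1 ended up 0.01 Å too short. For C4-C8, the reactant shows C4-C8 measuring 1.32 Å at the start of the path and the product C4-C8 measuring 1.48 Å at the path's end. That product has C4-C1 measuring 1.51 Å at the path's end.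

How high is the barrier? Energies and structures were computed with OrbMol v2 (a neural network potential). For what comes next, barriers count from the reactant-side minimum, as gas-phase free energy (Grimme's treatment of low modes, at 298 K and 1 atm). The closure faces a 6.5 kcal/mol barrier. The blind forecast of 7.5 kcal/mol for the barrier ended up 1.0 kcal/mol too high. Where does the step end? The closure comes with a -38.2 kcal/mol reaction energy, between the minima at either end. The path started from a single initial conformer. The potential mimics ωB97M-V in def2-TZVPD.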